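`C[C:3]#[N+:6][CH-:9]/[C:7](C)=[C:1](/Cl)[CH3:8]`

H8-C3 has to be made and H8-C8 has to be broken in `C[C:3]#[N+:6][CH-:9]/[C:7](C)=[C:1](/Cl)[CH3:8]>>C/[CH:3]=[N:6]/[CH:9]=[C:7](/C)[C:1](Cl)=[CH2:8]`. As drawn, from left to right, this step is a [1,6] shift of hydrogen from a methyl group, cis to the dipole on the far carbon of the vinyl group, to the nitrile carbon of a C-vinyl nitrile ylide, giving a 2-azatriene. On the left stands the ylide: C3 carries a methyl group and a triple bond to N6, which bears the positive charge, while C9 bears the negative charge and one hydrogen. C9 is joined to C7, which carries a methyl group and a double bond to C1. C1 carries the chlorine and the methyl group C8, whose three hydrogens include H8. On the right stands the azatriene, with no formal charge on N6 or C9. H8 passes from C8 to C3, and C3 now carries the former H8, its methyl group and a double bond to N6. C8 is a terminal methylene. C8-C1 rises to a double bond, C1-C7 drops to a single bond, and C7-C9 rises to a double bond. One set of geometries, optimised at B3LYP-D3(BJ)/def2-SVP, serves both levels; each reaction energy is taken between the reactant and the product, each at its lowest located minimum; the energies are electronic, in the gas phase. At B3LYP-D3(BJ)/def2-SVP this step's reaction energy is -19.2 kcal/mol; at ωB97M-V/def2-TZVP it is -24.4 kcal/mol: the reaction energy shifts by -5.2 kcal/mol. Among the 166 steps counted for this class, the median shift is -4.0 kcal/mol and eight of ten fall between -5.5 kcal/mol and -2.6 kcal/mol; this step is among those counted and lies inside that span. With a further step of this class in hand, take 4.0 kcal/mol off its reaction energy at B3LYP-D3(BJ)/def2-SVP to estimate the one at ωB97M-V/def2-TZVP, allowing 1.5 kcal/mol, that span's farthest reach from its median; such a margin covers the move from one level to the other and says nothing of the error left at the second. This step by the rule: -19.2 kcal/mol less 4.0 kcal/mol comes to -23.2 kcal/mol, where ωB97M-V/def2-TZVP gives -24.4 kcal/mol; the two values lie 1.2 kcal/mol apart, inside the margin; if the 4.0 kcal/mol is left out, the gap comes to 5.2 kcal/mol.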